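How far along its path does the saddle point of this step lie, how does that position go with the reaction energy, and does this step go with its class?

At the reactant end of the path, before any bond has started to change, stands the carbonyl oxide `COC(OC)/[C:4]([CH:9](OC)OC)=[O+:5]/[O-:6]`, and the product end holds the hydroperoxide `COC(OC)[C:4](=[C:9](OC)OC)[O:5][OH:6]`.

As drawn, from left to right, this step is a 1,4-shift of a hydrogen from the syn alkyl group of a carbonyl oxide to its end oxygen.

The central carbon is C4. In the reactant it is joined by a double bond to O5, which carries a formal positive charge, and O5 is joined by a single bond to O6, which carries a formal negative charge. C4 bears two carbon groups, and both are dimethoxymethyl groups: each is a carbon with one hydrogen and two methoxy groups. In one of them the carbon is labelled C9, and its hydrogen is called H9. The other stands on C4 with none of its atoms labelled, and it appears unchanged in the product. The atoms C9, C4, O5 and O6 make an open chain, with H9 on C9 at one end and O6 with its formal negative charge at the other. The two methoxy groups on C9 stand on the carbon that gives up the hydrogen, and the second dimethoxymethyl group stands on C4, next to that carbon.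

As drawn, one bond forms and one bond breaks: H9-C9 breaks, and H9-O6 forms. In the same step, C9-C4 rises to a double bond, and C4-O5 drops to a single bond. In the product, C9 carries its two methoxy groups and the double bond to C4. C4 carries the dimethoxymethyl group, the double bond to C9 and a single bond to O5. O5 is joined to O6, and O6 holds the former H9, which makes a hydroperoxy group on C4. Both formal charges of the reactant are gone, and the product is drawn with every atom uncharged.

At B3LYP-D3(BJ)/def2-SVP in the gas phase: electronic energies, counted from the minimum at the reactant end of the path; a bond's progress is the share made of its change in Wiberg bond order between the path's two ends.

19.6 kcal/mol is the barrier, -30.3 kcal/mol the reaction energy.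

At the saddle point H9-O6 measures 1.31 Å (bond order 0.41) and H9-C9 measures 1.39 Å (bond order 0.45).

The 54 steps of its class, computed alike, have a median of 44% for how far the two forming and breaking bonds have come at the saddle point, and eight of ten lie between 42% and 48%; here it is 50% on the mean: this step lies over the upper end of that span.

Up to a reaction energy of -17.3 kcal/mol, their median, these steps make up the more downhill half, with saddle points at a median of 43%; the other half at 46%: 3 points apart, the more downhill half the less far along, but step by step the tie is weak (a correlation of +0.27 between reaction energy and progress; under +0.50): in this class the two halves do not part clearly; this step is of the more downhill half.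

Three classes computed alike, in the order of their median reaction energies, each with that median and with the median of how far the bonds have come at its saddle points: a [4+2] cycloaddition of an alpha-oxoketene with an alkyne to a 4H-pyran-4-one, 292 steps: -58.4 kcal/mol, 24%; this step's class, 54 steps: -17.3 kcal/mol, 44%; a retro-hetero-Diels-Alder loss of sulfur dioxide from a sultine to a diene, 276 steps: +7.3 kcal/mol, 55%.

On a next step of this step's class allow for 4 points to either side of the class's median: eight of ten or more of its steps lie within that.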